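`C[C:8](CC1CCC1)=[O+:4][BH3-:3]`

H3-C8 forms and B3-H3 breaks in the reaction as drawn: `C[C:8](CC1CCC1)=[O+:4][BH3-:3]>>C[C@H:8](CC1CCC1)[O:4][BH2:3]`. The step drawn here, read from left to right, is a hydride shift from boron to carbon in the Lewis adduct of a borane and a carbonyl compound. The reactant is the adduct of borane with a ketone that carries a methyl group and a cyclobutylmethyl group. The ketone's oxygen, O4, is bonded to B3, and the drawing gives O4 a formal positive charge and B3 a formal negative charge. B3 bears three hydrogens in this adduct, H3 among them, and the carbonyl carbon C8 is double-bonded to O4. The product is an uncharged alkoxyborane of a secondary alcohol. On the product side, two hydrogens remain on B3. C8-O4 drops to a single bond. Neither formal charge remains in the drawing. C8 is a stereocentre in the product, drawn with one defined configuration. A single level serves throughout, B3LYP-D3(BJ)/def2-SVP in the gas phase, for geometries and harmonic frequencies too; the class is one in which one molecule becomes another; for both reaction energies the reactant side's energy is taken off the product side's: a difference between the reactant and the product, each at its lowest located minimum. This step's reaction energy: -32.8 kcal/mol in electronic energy, -30.5 kcal/mol with zero-point energy; the correction is +2.3 kcal/mol. Every vibration keeps some energy even at absolute zero, its zero-point energy; as many molecules leave as entered, and what changes is how stiff the vibrations are. Across all classes, over 14,077 computed steps in which one molecule becomes another (none larger than 26 non-hydrogen atoms), around a median of 0.0 kcal/mol, four in five of the corrections lie from -0.9 kcal/mol to +1.8 kcal/mol; for a step whose class is not counted, that gives: the electronic reaction energy as it stands, margin 1.8 kcal/mol. Counting this class alone, 253 steps give a median correction of +2.6 kcal/mol, four in five between +2.1 kcal/mol and +2.8 kcal/mol; this step's own correction lies inside that range. The reaction energy with zero-point energy of a further step of this class is estimated by its electronic reaction energy plus 2.6 kcal/mol, the margin being 0.5 kcal/mol (how far that range reaches from its median); what the margin covers is the correction's spread, not the error of a reaction energy. This step by the coarser rule: -32.8 kcal/mol unchanged, against -30.5 kcal/mol from the calculation, a gap of 2.3 kcal/mol, outside that rule's margin of 1.8 kcal/mol. With the class's median instead, -32.8 kcal/mol plus 2.6 kcal/mol makes -30.2 kcal/mol, 0.3 kcal/mol away from the computed -30.5 kcal/mol, inside the class's margin of 0.5 kcal/mol; on this step the class's rule is the closer of the two.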